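I begin with the drawing: `CC(=O)O/[CH:8]=[CH:6]/[CH:2]=[CH2:3].C1CC1[CH:1]=[S:9]>>CC(=O)O[C@H:8]1[CH:6]=[CH:2][CH2:3][S:9][C@@H:1]1C1CC1`. The acetoxy group sits on C8, at one end of the diene. The other end, C3, is a methylene end with no group on it. The cyclopropyl group sits on C1, and C1 carries the double bond to S9. Two bonds form: C8-C1 and C3-S9. C1-S9 drops to a single bond. C6-C2 rises to a double bond. C8-C6 and C2-C3 each drop to a single bond. Six atoms close into one ring: C8, C6, C2, C3, S9 and C1. The acetoxy and cyclopropyl groups end up on neighbouring ring carbons. The transition state is exo, and its reacting atoms form a ring of six.

The step drawn here, read from left to right, is a hetero-Diels-Alder reaction of a diene with a thiocarbonyl compound.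

Now, how high is the barrier? I have to sharpen that question. Which kind of energy do I mean? From which zero do I count? I settle the convention before I touch a number: what follows is electronic energy at ωB97M-V/def2-TZVP on geometries from B3LYP-D3(BJ)/def2-SVP in the gas phase, with each barrier counted from the separated molecules, wherever nothing else is named. My anchor is a barrier that comes to 11.8 kcal/mol in electronic energy above the separated molecules at ωB97M-V/def2-TZVP//B3LYP-D3(BJ)/def2-SVP in the gas phase.

I go through the kinds of energy one at a time. Zero-point energy is next, and with it I have a barrier that comes to 13.3 kcal/mol in electronic energy with zero-point energy above the separated molecules at ωB97M-V/def2-TZVP//B3LYP-D3(BJ)/def2-SVP in the gas phase. Enthalpy is the next kind. Here I get a barrier that comes to 12.6 kcal/mol in enthalpy above the separated molecules at ωB97M-V/def2-TZVP//B3LYP-D3(BJ)/def2-SVP in the gas phase. Now free energy. The calculation yields a barrier that comes to 26.6 kcal/mol in free energy (harmonic, 1 atm) above the separated molecules at ωB97M-V/def2-TZVP//B3LYP-D3(BJ)/def2-SVP in the gas phase. I change the treatment of the low modes and arrive at a barrier that comes to 27.4 kcal/mol in free energy (low modes after Grimme, 1 atm) above the separated molecules at ωB97M-V/def2-TZVP//B3LYP-D3(BJ)/def2-SVP in the gas phase.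

One choice remains. The standard state of a dissolved species is the reference concentration at which its free energy is quoted. Switching to that reference, I get a barrier that comes to 24.7 kcal/mol in free energy (harmonic, 1 M) above the separated molecules at ωB97M-V/def2-TZVP//B3LYP-D3(BJ)/def2-SVP in the gas phase. The low-mode treatment on the same reference leaves me with a barrier that comes to 25.5 kcal/mol in free energy (low modes after Grimme, 1 M) above the separated molecules at ωB97M-V/def2-TZVP//B3LYP-D3(BJ)/def2-SVP in the gas phase.

Now the zero. So far I have counted from the separated molecules. The two partners also form a complex. Counted from that complex, I have a barrier that comes to 13.7 kcal/mol in electronic energy above the complex of the two partners at ωB97M-V/def2-TZVP//B3LYP-D3(BJ)/def2-SVP in the gas phase. The free-energy counterpart is a barrier that comes to 17.7 kcal/mol in free energy (harmonic, 1 M) above the complex of the two partners at ωB97M-V/def2-TZVP//B3LYP-D3(BJ)/def2-SVP in the gas phase.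

How far apart do the two zeros lie? I take that at the geometry level.

Counted from the complex of the two partners the barrier in electronic energy at B3LYP-D3(BJ)/def2-SVP in the gas phase is 3.8 kcal/mol higher than counted from the separated molecules. The depth of the complex is no sharp number here: in a double-zeta basis close partners borrow each other's basis functions, and that lowers both the complex and the transition state by a few kcal/mol against the separated molecules.

Where does the step lead? I note a -28.2 kcal/mol reaction energy in electronic energy between the minima at the two ends of the path at B3LYP-D3(BJ)/def2-SVP in the gas phase. I finish with a -34.2 kcal/mol reaction energy in electronic energy between the minima at the two ends of the path at ωB97M-V/def2-TZVP//B3LYP-D3(BJ)/def2-SVP in the gas phase.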